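Read the groups at the reacting atoms off the drawing: `C/[CH:1]=[C:8](/O)[C@@H:9](C)[CH:4]=O>>C[C@@H:1]([CH:4]=O)/[C:8](O)=[CH:9]/C`. A class means here the same pattern of bonds that form, break or change their order, between the same elements; its members are steps of two public data sets, computed anew. The reactant is an open chain with an enol at one end of its reactive stretch and an aldehyde at the other. C1 bears a methyl group and one hydrogen, and it shares a carbon-carbon double bond with C8. C8 bears the hydroxyl group of the enol and has no hydrogen of its own. On its other side C8 is joined to C9, a saturated carbon with a defined configuration as drawn. C9 bears one hydrogen, a methyl group and the formyl group. C4 is the carbon of that formyl group, and it bears one hydrogen and a double bond to oxygen. C4 and C1 are three bonds apart along the chain, linked through C9 and C8.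

In this step the formyl group changes carbons. C9-C4 breaks and C4-C1 forms. C9-C8 rises to a double bond and C8-C1 drops to a single bond. As drawn, the hydroxyl group remains on C8, both methyl groups remain on their carbons, and every bond to hydrogen and to oxygen is the same on both sides. At the saddle point the reacting atoms C1, C8, C9 and C4 form a ring of four atoms. In the product C1 is a saturated carbon with a defined configuration, bearing the formyl group beside its methyl group and hydrogen, while the enol double bond now joins C8 to C9, which bears a methyl group and one hydrogen.

Gas phase, electronic energies, barriers from the minimum at the reactant end of the path; the geometries come from B3LYP-D3(BJ)/def2-SVP. This step's barrier reads 49.4 kcal/mol at M06-2X/def2-TZVP and 50.5 kcal/mol at ωB97M-V/def2-TZVP, a move by +1.1 kcal/mol. Of its class 808 steps are computed alike: for them that move has a median of +0.4 kcal/mol, and eight of ten lie between -1.1 kcal/mol and +2.2 kcal/mol: this step lies inside that span. The class's median move, +0.4 kcal/mol, is small: what counts on a next step of this class computed alike is the allowance: the barrier at M06-2X/def2-TZVP with the median added came within 1.8 kcal/mol of the barrier at ωB97M-V/def2-TZVP in eight of ten or more of these steps. On this step itself 49.4 kcal/mol with the median added gives 49.8 kcal/mol, 0.7 kcal/mol from the 50.5 kcal/mol at ωB97M-V/def2-TZVP: within that allowance; without the median added the miss is 1.1 kcal/mol; this step is one of the 808 steps counted.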